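What could the forecaster see, and what was hidden? It saw the two drawn structures, the reactant `C/[N:3]=[N:2]/[C:4](N)=[C:1]=O` and the product `C[N:3]1[C:1](=O)[C:4](N)=[N:2]1`, the list of bonds that change, and the method to be used. It saw no energy, no length and no bond order.

The drawings alone say this. N3 carries the methyl group and is doubly bonded to N2. N2 is attached to C4, which bears the amino group. C4 is doubly bonded to C1, the ketene carbon. In the product N3-C1 is a new bond, so a ring closes through N3, N2, C4 and C1. The bond C4-C1 drops to a single bond, C4-N2 rises to a double bond, and N2-N3 drops to a single bond.

From there the forecaster reasoned that the lone pair on N3 would attack C1 as a nucleophile adds to a ketene. It thought that the amino group would make C1 a poorer target for that attack. The forecaster argued that the methyl group would make N3 a better nucleophile. It expected the main cost to lie in bending the chain until the two ends meet, and it expected the small ring to add to that cost. The forecaster judged that closures of this sort would need a barrier of a certain size, and it expected this one to sit with them. For the new bond, the forecaster assumed the usual distance of a nucleophile adding to a ketene. It reasoned that such a distance would lie midway between the open chain and the closed ring, so it expected a central transition state.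

What has to be known before any of this can be weighed? To begin with, whether a true saddle point was located: the optimised structure has a single imaginary frequency of 263i cm-1, and the reacting atoms form a ring of four atoms there. Next, how close have the two ends come? The saddle point shows N3-C1 at 1.95 Å at the transition state, against N3-C1 at 1.40 Å at the product end of the path. On that distance, the blind forecast of 1.95 Å for N3-C1 at the transition state was exactly right, which counts as a hit.

How high is the climb? A convention is needed here: unless something else is named, an energy here is an electronic energy at ωB97M-V/def2-TZVP on geometries from B3LYP-D3(BJ)/def2-SVP in the gas phase, and a barrier is counted from the minimum at the reactant end of the path. The closure then costs a 12.4 kcal/mol barrier in electronic energy above the minimum at the reactant end of the path at ωB97M-V/def2-TZVP//B3LYP-D3(BJ)/def2-SVP in the gas phase. The blind forecast of 24.0 kcal/mol for the barrier in electronic energy above the minimum at the reactant end of the path at ωB97M-V/def2-TZVP//B3LYP-D3(BJ)/def2-SVP in the gas phase was 11.6 kcal/mol too high. The other end of the path lies at a -16.6 kcal/mol reaction energy in electronic energy between the minima at the two ends of the path at ωB97M-V/def2-TZVP//B3LYP-D3(BJ)/def2-SVP in the gas phase.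

How far along is the chemistry at the saddle point? A length alone leaves that open, and a second convention is required: the bond orders are of Wiberg's kind, in the IAO basis and the charges are IAO charges, at B3LYP-D3(BJ)/def2-SVP. The structure has N3-C1 with a bond order of 0.47 at the transition state, and N3-C1 stands at 38% of its change in bond order. Around the ring stand C4-C1 with a bond order of 1.16, C4-N2 with a bond order of 1.34 and N2-N3 with a bond order of 1.46. In the calculation, along the path the bonds change in one stage. As to where the saddle point lies between the two ends, the blind forecast that the transition state would be central does not hold: this is an early transition state.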